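`CC(C)O[C:2](=[O:5])[CH:9]=[C:3]=[O:8].FC(F)(F)[C:7]#[CH:6]>>CC(C)O[c:2]1[o:5][c:7](C(F)(F)F)[cH:6][c:3](=[O:8])[cH:9]1`

`C[C:2](=[O:5])[CH:9]=[C:3]=[O:8].FC(F)(F)[C:7]#[CH:6]>>C[c:2]1[o:5][c:7](C(F)(F)F)[cH:6][c:3](=[O:8])[cH:9]1`

Read from left to right, both reactions drawn here are of one class: each is a [4+2] cycloaddition of an alpha-oxoketene with an alkyne to a 4H-pyran-4-one.

Same in both reactions: the alkyne partner, a terminal alkyne with a trifluoromethyl group on C7 and a hydrogen on C6, and the reacting skeleton of the alpha-oxoketene. In that skeleton the carbonyl carbon C2 is double-bonded to O5 and joined to C9, which carries one hydrogen. C9 is double-bonded to C3, the central ketene carbon, and C3 is double-bonded to O8. The chain O5, C2, C9, C3 is the four-atom part; C7 and C6 are the two-atom part.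

Two bonds form, for both members alike: O5-C7 joins the carbonyl oxygen to the alkyne carbon with the trifluoromethyl group, and C3-C6 joins the ketene carbon to the alkyne's hydrogen-bearing end. No bond breaks outright. The double bonds shift: O5-C2 drops to a single bond, C2-C9 rises to a double bond, C9-C3 drops to a single bond, and the triple bond C7-C6 becomes a double bond.

The one changed group sits on C2: the isopropoxy member has an isopropoxy group there, attached through its oxygen, and the methyl member has a methyl group. C2 is in neither new bond, but it is next to O5, which gains one.

Each product has a six-membered ring holding one oxygen. Going round it: O5, C2, C9, C3, C6, C7, with O8 as the carbonyl oxygen on C3, the trifluoromethyl group on C7, and each member's own group still on C2.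

The energies in both media rest on the geometries optimised in the gas phase; the numbers compared are electronic energies at B3LYP-D3(BJ)/def2-SVP; gaps of 1.0 kcal/mol or less are left uncalled; both members' barriers are counted from the separated molecules.

The isopropoxy member comes to a barrier of 16.7 kcal/mol in the gas phase, the methyl member to one of 14.7 kcal/mol; between the two lies a gap of 2.0 kcal/mol, the methyl member being the lower.

In a conductor-like polarizable continuum model of toluene the barrier is 18.2 kcal/mol for the isopropoxy member and 16.2 kcal/mol for the methyl member; the gap is 2.0 kcal/mol, and the lower barrier is the methyl member's.

With the change of medium the isopropoxy member's barrier moves by +1.5 kcal/mol and the methyl member's by +1.5 kcal/mol: taken as the methyl member's barrier less the isopropoxy member's, the gap is -2.0 kcal/mol before the change and after, the same to the tenth.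

For the 301 pairs counted in this class, which 218 reactions make up, a single barrier moves by a median of 1.4 kcal/mol, the gap of a pair by a median of 0.2 kcal/mol, signs left aside; eight of ten gaps stay within 0.4 kcal/mol; counted over the 196 pairs whose gap is called in the gas phase: the same order in the conductor-like model of toluene in 181, the other order in none, too close to call in 15; this pair is among those counted.

Where a further pair of the class comes in, the estimate of the gap in the conductor-like model of toluene is the gap in the gas phase, to within 0.4 kcal/mol in eight cases of ten; a barrier by itself moves by 1.4 kcal/mol in the median, at least twice as far as a gap (0.2 kcal/mol); how true the continuum model is lies outside these numbers.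

This pair's own move of the gap, 0.0 kcal/mol, lies within the 0.4 kcal/mol that covers eight cases of ten; and the order stands: the lower barrier is the methyl member's in the gas phase and in the conductor-like model of toluene.

How often such an estimate holds was counted on some computed cases of the class; for further cases it may hold less often.

With the geometries unchanged, a better level, ωB97M-V/def2-TZVP, gives gas-phase barriers of 25.0 kcal/mol for the isopropoxy member and 22.7 kcal/mol for the methyl member.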